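`COC(OC)c1cc[c:3]([N+:9]#[C-:1])cc1`

The reacting atoms sit on a benzene ring, with a dimethoxymethyl group on the ring carbon opposite C3: `COC(OC)c1cc[c:3]([N+:9]#[C-:1])cc1>>COC(OC)c1cc[c:3]([C:1]#[N:9])cc1`. The step drawn here, read from left to right, is a rearrangement of an isocyanide to a nitrile.

The dimethoxymethyl group is a single carbon bearing one hydrogen and two methoxy groups, and it is the only other substituent on the ring. In the reactant, C3 carries the isocyano group: N9 is bonded to the ring, and C1 is the end atom. A triple bond links N9 and C1, with a formal plus charge drawn on N9 and a formal minus charge drawn on C1. C3 itself bears no hydrogen, and each of its two ring neighbours is a carbon bearing one hydrogen. The product is an aryl nitrile, an isomer of the reactant. Its C3 carries a cyano group: C1 is bonded to the ring, N9 is the end atom, and a triple bond links C1 and N9. No formal charges are drawn on the product. C1 has one neighbour in the reactant, N9, and two in the product, C3 and N9. N9 has two neighbours in the reactant, C3 and C1, and one in the product, C1. The new bond on the product side is C3-C1, and the bond that is gone is C3-N9.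

One set of geometries, optimised at B3LYP-D3(BJ)/def2-SVP, serves both levels; electronic energies in the gas phase are used throughout; each reaction energy is taken between the reactant and the product, each at its lowest located minimum. From B3LYP-D3(BJ)/def2-SVP to ωB97M-V/def2-TZVP this step's reaction energy goes from -19.3 kcal/mol to -19.8 kcal/mol: a shift of -0.5 kcal/mol. In this class, with 192 steps counted, shifts run from -0.6 kcal/mol to -0.3 kcal/mol in eight cases of ten, with a median of -0.5 kcal/mol; this step is among those counted and lies inside that span. Given a further step of the class, take 0.5 kcal/mol off its reaction energy at B3LYP-D3(BJ)/def2-SVP to estimate the one at ωB97M-V/def2-TZVP, with a margin of 0.2 kcal/mol, as far as that span reaches from the median; such a margin covers the move from one level to the other and says nothing of the error left at the second. On this step -19.3 kcal/mol less 0.5 kcal/mol gives -19.8 kcal/mol, which is the value computed at ωB97M-V/def2-TZVP to the tenth.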